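`[CH2:2]1[CH2:7][CH2:6][CH2:5][CH2:4][CH:3]1[C@@H:1](C)NC(c1c(c(O)nc(-c2ncc(C(F)(F)F)cc2)n1)O)=O`

The part that moves is the saturated six-membered ring C3-C4-C5-C6-C7-C2 of this molecule: `[CH2:2]1[CH2:7][CH2:6][CH2:5][CH2:4][CH:3]1[C@@H:1](C)NC(c1c(c(O)nc(-c2ncc(C(F)(F)F)cc2)n1)O)=O`. The motion is a cyclohexane ring moving out of its chair. Every ring atom is a carbon, and C3 alone bears a substituent, while C2, C4, C5, C6 and C7 each carry hydrogens. Both geometries and energies were obtained with a neural network potential, OrbMol v2. The ring bonds C3-C4, C4-C5, C5-C6, C6-C7, C7-C2 and C2-C3 all stay intact, and the torsions about them are what change.

The substituent on C3 is C1, a stereocentre that holds a methyl group, a hydrogen and the nitrogen of an amide. Beyond the amide carbonyl lies a pyrimidine ring with hydroxyl groups on adjacent carbons, and that ring bears a pyridine ring with a trifluoromethyl group. This aromatic end rides along as a passenger while the ring folds. The potential approximates ωB97M-V/def2-TZVPD. The start and the end share one drawing, which leaves the shape of the ring open.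

Several questions follow. Which position does C1 take on the chair? What shape does the ring reach at the end of the motion? How does the total pucker run along the path? What does the fold cost on the way out, and where does the final form lie in energy?

In the chair, C1 on C3 is equatorial. The two minima are a chair and a boat-like form. The total pucker of the ring reads 0.57 Å in the transition state, against 0.57 Å in the chair and 0.70 Å in the boat-like form. Barriers start from the starting minimum, as gas-phase electronic energy. To reach the saddle point, the ring must climb a 9.5 kcal/mol barrier. The barrier rests on a single initial conformer. Past the saddle point, the ring settles into its final shape. Counted from the start, the final form is 6.4 kcal/mol higher. The boat-like form holds the ring behind a return barrier of 3.1 kcal/mol. Other ways out of this chair, and the other chair, were not computed.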